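In `CC(C)/[CH:8]=[S+:2]/[O-:6]` an isopropyl group and a hydrogen sit on C8, the carbon bonded to S2, and O6 is the terminal oxygen on S2. S2 carries a formal positive charge and O6 a formal negative one. In `Fc1cccc([CH:5]=[CH2:9])c1` C5 bears a phenyl ring with fluorine in the meta position, and C9 is a methylene end with no substituent. The step as drawn is `CC(C)/[CH:8]=[S+:2]/[O-:6].Fc1cccc([CH:5]=[CH2:9])c1>>CC(C)[C@@H:8]1[S:2][O:6][CH2:9][C@@H:5]1c1cccc(F)c1`. As drawn, from left to right, this step is a 1,3-dipolar cycloaddition of a sulfine (a thiocarbonyl oxide) to an alkene. Two bonds form, C8-C5 and O6-C9, and they close a five-membered ring of C8, S2, O6, C9 and C5. C5-C9 drops to a single bond, and so does C8-S2. At the transition state the reacting atoms form a ring of five atoms, and the shape is endo.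

How high is the pass between these two ends? Does the answer depend on the kind of energy quoted, and on the point from which the count begins?

For the numbers that now come, the level is ωB97M-V/def2-TZVP//B3LYP-D3(BJ)/def2-SVP in the gas phase and the energies are given in electronic energy, unless something else is named; a barrier is counted from the separated molecules. The saddle point shows a barrier in electronic energy above the separated molecules at ωB97M-V/def2-TZVP//B3LYP-D3(BJ)/def2-SVP in the gas phase that comes to 16.7 kcal/mol. Zero-point energy is the first term to enter, and going from electronic energy to electronic energy with zero-point energy at B3LYP-D3(BJ)/def2-SVP in the gas phase raises the barrier, counted from the separated molecules, by 1.6 kcal/mol. With that term in place, the calculation has a barrier in electronic energy with zero-point energy above the separated molecules at ωB97M-V/def2-TZVP//B3LYP-D3(BJ)/def2-SVP in the gas phase that comes to 18.3 kcal/mol. Enthalpy comes next, with a barrier in enthalpy above the separated molecules at ωB97M-V/def2-TZVP//B3LYP-D3(BJ)/def2-SVP in the gas phase that comes to 17.6 kcal/mol. On the same comparison, going from electronic energy to enthalpy at B3LYP-D3(BJ)/def2-SVP in the gas phase moves the barrier, counted from the separated molecules, by 0.9 kcal/mol, which counts as about the same. Free energy is the next kind, and here going from electronic energy to free energy (harmonic, 1 atm) at B3LYP-D3(BJ)/def2-SVP in the gas phase raises the barrier, counted from the separated molecules, by 15.7 kcal/mol. The saddle point then shows a barrier in free energy (harmonic, 1 atm) above the separated molecules at ωB97M-V/def2-TZVP//B3LYP-D3(BJ)/def2-SVP in the gas phase that comes to 32.4 kcal/mol.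

The treatment of low modes after Grimme gives each vibration an entropy between that of a harmonic oscillator and that of a free rotor, closer to the rotor the softer the vibration, while zero-point energy and enthalpy stay harmonic. With this treatment, going from electronic energy to free energy (low modes after Grimme, 1 atm) at B3LYP-D3(BJ)/def2-SVP in the gas phase raises the barrier, counted from the separated molecules, by 16.3 kcal/mol. The saddle point now shows a barrier in free energy (low modes after Grimme, 1 atm) above the separated molecules at ωB97M-V/def2-TZVP//B3LYP-D3(BJ)/def2-SVP in the gas phase that comes to 33.1 kcal/mol. The standard state is the last setting to change. The harmonic treatment then gives a barrier in free energy (harmonic, 1 M) above the separated molecules at ωB97M-V/def2-TZVP//B3LYP-D3(BJ)/def2-SVP in the gas phase that comes to 30.5 kcal/mol. The treatment after Grimme gives a barrier in free energy (low modes after Grimme, 1 M) above the separated molecules at ωB97M-V/def2-TZVP//B3LYP-D3(BJ)/def2-SVP in the gas phase that comes to 31.2 kcal/mol.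

From where is the barrier counted? The two partners can also meet in a complex, and the count can begin at that minimum. Measured from it, the saddle point shows a barrier in electronic energy above the complex of the two partners at ωB97M-V/def2-TZVP//B3LYP-D3(BJ)/def2-SVP in the gas phase that comes to 23.9 kcal/mol. The free energy from the same start appears as a barrier in free energy (harmonic, 1 M) above the complex of the two partners at ωB97M-V/def2-TZVP//B3LYP-D3(BJ)/def2-SVP in the gas phase that comes to 27.0 kcal/mol.

How far apart do the two zeros lie? At the geometry level, counted from the complex of the two partners the barrier in electronic energy at B3LYP-D3(BJ)/def2-SVP in the gas phase is 10.5 kcal/mol higher than counted from the separated molecules. One caution: in a basis of this size each partner borrows the other's basis functions once the two are close, which lowers the complex and the transition state by a few kcal/mol against the separated molecules (basis-set superposition).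

Where does the step lead, once the five-membered ring has closed? The path has a reaction energy of -23.4 kcal/mol in electronic energy between the minima at the two ends of the path at ωB97M-V/def2-TZVP//B3LYP-D3(BJ)/def2-SVP in the gas phase. The calculation also has a reaction energy of -29.3 kcal/mol in electronic energy between the minima at the two ends of the path at B3LYP-D3(BJ)/def2-SVP in the gas phase.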